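In `C[C:4](=[CH2:5])[C:8](F)=[CH2:1].Fc1cc(F)cc([CH:7]=[O:3])c1>>C[C:4]1=[C:8](F)[CH2:1][O:3][C@@H:7](c2cc(F)cc(F)c2)[CH2:5]1`, a methyl group sits on C4 and a fluorine on C8, while C1 and C5 are the two methylene ends of the diene. The aldehyde carbon C7 carries a phenyl ring with two fluorines, and O3 is the aldehyde oxygen. As drawn, from left to right, this step is a hetero-Diels-Alder reaction of a diene with a heterodienophile. The bonds C5-C7 and C1-O3 form. C4-C8 rises to a double bond, and C5-C4, C8-C1 and C7-O3 each drop to a single bond. At the endo transition state the reacting atoms form a ring of six atoms.

The forecaster reasoned that the two ring fluorines would make C7 more electron poor and help C5-C7 form. The forecaster judged that an aldehyde would still be a sluggish partner for an uncatalysed cycloaddition. The forecaster expected a barrier above that of a typical activated all-carbon cycloaddition. For the whole step, the forecaster reasoned that trading pi bonds for sigma bonds would release energy. The forecaster thought that a carbon-oxygen single bond made from a strong carbonyl pi bond would recover less than in the all-carbon case. The forecaster also expected the conjugation of the aldehyde with its ring to be lost in the product.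

For the energies below, the level is ωB97M-V/def2-TZVP//B3LYP-D3(BJ)/def2-SVP in the gas phase, the energies are given in electronic energy and a barrier is counted from the separated molecules, unless something else is named. The saddle point comes with a barrier of 25.2 kcal/mol in electronic energy above the separated molecules at ωB97M-V/def2-TZVP//B3LYP-D3(BJ)/def2-SVP in the gas phase. The blind forecast of 27.0 kcal/mol for the barrier in electronic energy above the separated molecules at ωB97M-V/def2-TZVP//B3LYP-D3(BJ)/def2-SVP in the gas phase was 1.8 kcal/mol too high, which counts as a hit.

A second starting point is the complex that the two partners form. The same saddle point then carries a barrier of 28.4 kcal/mol in electronic energy above the complex of the two partners at ωB97M-V/def2-TZVP//B3LYP-D3(BJ)/def2-SVP in the gas phase. Counted from the complex of the two partners the barrier in electronic energy at B3LYP-D3(BJ)/def2-SVP in the gas phase is 5.2 kcal/mol higher than counted from the separated molecules. One caution: in a basis of this size each partner borrows the other's basis functions once the two are close, which lowers the complex and the transition state by a few kcal/mol against the separated molecules (basis-set superposition).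

The next question is how the number depends on the level of theory. Level after level on the same structures (the saddle point and the minima on both sides, from B3LYP-D3(BJ)/def2-SVP), the barrier in electronic energy above the separated molecules in the gas phase reads 19.7 kcal/mol at B3LYP-D3(BJ)/def2-SVP, 23.6 kcal/mol at B3LYP-D3(BJ)/def2-TZVP, 23.6 kcal/mol at M06-2X/6-311+G(d,p), 26.3 kcal/mol at ωB97X-D/def2-TZVP and 25.2 kcal/mol at ωB97M-V/def2-TZVP. Against the level of the geometries, in electronic energy in the gas phase, the change from B3LYP-D3(BJ)/def2-SVP to B3LYP-D3(BJ)/def2-TZVP//B3LYP-D3(BJ)/def2-SVP raises the barrier, counted from the separated molecules, by 3.9 kcal/mol. Likewise, in electronic energy in the gas phase, the change from B3LYP-D3(BJ)/def2-SVP to M06-2X/6-311+G(d,p)//B3LYP-D3(BJ)/def2-SVP raises the barrier, counted from the separated molecules, by 3.9 kcal/mol. On the same comparison, in electronic energy in the gas phase, the change from B3LYP-D3(BJ)/def2-SVP to ωB97X-D/def2-TZVP//B3LYP-D3(BJ)/def2-SVP raises the barrier, counted from the separated molecules, by 6.6 kcal/mol.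

Continuum solvent comes last. For one medium, the barrier, counted from the separated molecules, moves by 0.6 kcal/mol on the way from the gas phase into a conductor-like polarizable continuum model of acetonitrile, at B3LYP-D3(BJ)/def2-SVP, in electronic energy: the two values count as about the same. For another, the barrier, counted from the separated molecules, moves by 0.3 kcal/mol on the way from the gas phase into a conductor-like polarizable continuum model of toluene, at B3LYP-D3(BJ)/def2-SVP, in electronic energy: the two values count as about the same.

The step then leads on to the ring. The path ends with a reaction energy that comes to -20.5 kcal/mol in electronic energy between the minima at the two ends of the path at ωB97M-V/def2-TZVP//B3LYP-D3(BJ)/def2-SVP in the gas phase. The geometry search itself has a reaction energy that comes to -17.4 kcal/mol in electronic energy between the minima at the two ends of the path at B3LYP-D3(BJ)/def2-SVP in the gas phase. The two sides also show a reaction energy that comes to -24.8 kcal/mol in electronic energy between the separate, relaxed molecules of the two sides at ωB97M-V/def2-TZVP//B3LYP-D3(BJ)/def2-SVP in the gas phase. On the energy of the whole step, the blind forecast of -18.0 kcal/mol for the reaction energy in electronic energy between the separate, relaxed molecules of the two sides at ωB97M-V/def2-TZVP//B3LYP-D3(BJ)/def2-SVP in the gas phase was 6.8 kcal/mol too high.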